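One bond has to be made and two have to be broken in `CS[C:7](=[S:4])[O:2][CH2:3][C@H:5](C)c1ccc([N+](=O)[O-])cc1>>CS[C:7]([SH:4])=[O:2].C[C:5](c1ccc([N+](=O)[O-])cc1)=[CH2:3]`: H5-S4 forms, H5-C5 breaks and C3-O2 breaks.

As drawn, from left to right, this step is a Chugaev elimination.

The reactant `CS[C:7](=[S:4])[O:2][CH2:3][C@H:5](C)c1ccc([N+](=O)[O-])cc1` has C7 at its reacting end. C7 carries S4 by a double bond, O2 by a single bond, and a sulfur atom that bears a methyl group. O2 is bonded to the methylene carbon C3, and C3 is joined to C5. C5 carries H5, a methyl group and a benzene ring with a nitro group opposite the point of attachment. H5 has to pass from C5 to S4, and C3 has to part from O2.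

Two molecules stand on the right of the arrow: `CS[C:7](=[O:2])[SH:4]`, in which S4 carries the former H5 and O2 is doubly bonded to C7, and `[CH2:3]=[C:5](C)c1ccc([N+](=O)[O-])cc1`, in which C5 and C3 are doubly bonded. As drawn, C7-S4 drops to a single bond, O2-C7 rises to a double bond and C5-C3 rises to a double bond. Counting round from H5 through S4, C7, O2, C3 and C5 and back to H5 gives the ring that the reacting atoms form at the transition state, a ring of six atoms.

The path can now be followed from the reactant end. Energies are given in electronic energy at B3LYP-D3(BJ)/def2-SVP in the gas phase and a barrier is counted from the minimum at the reactant end of the path, unless something else is named. The bond orders are of Wiberg's kind, in the IAO basis. The atoms to look at are H5 with its two partners C5 and S4, and C3 with O2: the point at 26% of the stretch of the path in which the bonds change has an electronic energy at B3LYP-D3(BJ)/def2-SVP in the gas phase of 18.6 kcal/mol above the minimum at the reactant end of the path, with 2.07 Å for H5-S4 (bond order 0.08), 1.10 Å for H5-C5 (0.82), 1.48 Å for C3-O2 (0.87).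

Where does the transition state lie? The transition state is reached at 72% of the stretch of the path in which the bonds change. As for the position of that saddle point, early or late is judged here by the bond orders: on average the three forming and breaking bonds have come 46% of their way at the transition state (early under 40%, late over 60%), which makes it central; the place on the way, in per cent of the stretch, is a second measure.

How high does the saddle point stand? The calculation finds a barrier that comes to 38.4 kcal/mol above the minimum at the reactant end of the path, in electronic energy at B3LYP-D3(BJ)/def2-SVP in the gas phase. Beside it stands a barrier that comes to 44.0 kcal/mol above the minimum at the reactant end of the path, in electronic energy at ωB97M-V/def2-TZVP//B3LYP-D3(BJ)/def2-SVP in the gas phase.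

Do H5-C5 and H5-S4 change together, or one after the other? Along the path H5-C5 and H5-S4 change together.

Where does each of the three bonds reach its midpoint? H5-C5 is half changed at 73% of the stretch of the path in which the bonds change, H5-S4 is half changed at 75% of that stretch, and C3-O2 is half changed at 69% of that stretch.

Look again at H5 with C5 and S4, and at C3 with O2: the point at 75% of the stretch of the path in which the bonds change has an electronic energy at B3LYP-D3(BJ)/def2-SVP in the gas phase of 37.7 kcal/mol above the minimum at the reactant end of the path, with 1.65 Å for H5-S4 (bond order 0.49), 1.37 Å for H5-C5 (0.40), 2.01 Å for C3-O2 (0.30).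

The path goes on beyond the point at 75% of that stretch: the energy there is still 37.2 kcal/mol above the minimum at the product end of the path. The calculation gives a reaction energy of 0.5 kcal/mol between the minima at the two ends of the path, in electronic energy at B3LYP-D3(BJ)/def2-SVP in the gas phase.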